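`CCC[N+:1]([B-:9](F)(F)[CH2:7][CH:3]=[CH2:8])=[CH2:2]`

Two bonds have to be dealt with: C8-C2 has to be made and C7-B9 has to be broken. The step as drawn is `CCC[N+:1]([B-:9](F)(F)[CH2:7][CH:3]=[CH2:8])=[CH2:2]>>CCC[N:1]([B:9](F)F)[CH2:2][CH2:8][CH:3]=[CH2:7]`. As drawn, from left to right, this step is a transfer of the allyl group from boron to the imine carbon within the adduct of an allylborane with an imine, over a ring of six, giving an aminoborane.

In the reactant, B9 carries two fluorine atoms and the three-carbon chain C7, C3, C8, and it is also bonded to N1, so boron bears the formal negative charge. N1 carries the propyl group and a double bond to the methylene carbon C2, and it bears the formal positive charge. C8 is the end carbon of the chain and is double-bonded to C3. In the product, C3-C7 rises to a double bond and C8-C3 drops to a single bond. N1-C2 drops to a single bond as well. A four-carbon chain is attached to N1 through C2 and runs on through C8 and C3 to C7. B9 keeps its two fluorine atoms and its bond to N1, and neither of these two atoms carries a formal charge in the product.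

The path can now be walked from the reactant end. For its energies, what follows is electronic energy at B3LYP-D3(BJ)/def2-SVP in the gas phase, with each barrier counted from the minimum at the reactant end of the path, wherever nothing else is named. For its bonds, bond orders are Wiberg bond orders in the IAO basis.

How far apart are C8 and C2, and C7 and B9, at a point on the way up? 24% into the stretch of the path in which the bonds change, the electronic energy at B3LYP-D3(BJ)/def2-SVP in the gas phase stands at 4.0 kcal/mol above the minimum at the reactant end of the path; C8-C2 is 2.34 Å long (bond order 0.22), C7-B9 is 1.71 Å long (0.72).

Where does the transition state lie? The transition state is reached at 40% of the stretch of the path in which the bonds change. There the six reacting atoms, N1, C2, C8, C3, C7 and B9, form a ring with a chair shape, lying roughly as in the chair form of cyclohexane.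

What are C8-C2 and C7-B9 like at that point? 40% into the stretch of the path in which the bonds change, the electronic energy at B3LYP-D3(BJ)/def2-SVP in the gas phase stands at 5.8 kcal/mol above the minimum at the reactant end of the path; C8-C2 is 2.09 Å long (bond order 0.44), C7-B9 is 1.82 Å long (0.58).

How high is the barrier to this saddle point? The calculation arrives at a barrier that comes to 5.8 kcal/mol above the minimum at the reactant end of the path, in electronic energy at B3LYP-D3(BJ)/def2-SVP in the gas phase. Beside it stands a barrier that comes to 8.9 kcal/mol above the minimum at the reactant end of the path, in electronic energy at ωB97M-V/def2-TZVP//B3LYP-D3(BJ)/def2-SVP in the gas phase.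

How far have the forming and breaking bonds changed at the transition state? At the transition state the two forming and breaking bonds stand, on average, at 37% of their change in bond order; under 40% counts as early and over 60% as late, so it is early; the per cent of the stretch measures something else, the place on the way. Along the path the bonds change in one stage.

On the other side of the saddle point, the atoms to look at are again C8 and C2, and C7 and B9. What are their bonds like at a point on the way down? 75% into the stretch of the path in which the bonds change, the electronic energy at B3LYP-D3(BJ)/def2-SVP in the gas phase stands at 10.0 kcal/mol below the minimum at the reactant end of the path; C8-C2 is 1.62 Å long (bond order 0.91), C7-B9 is 2.18 Å long (0.20).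

The point at 75% of that stretch is not the path's end: its energy stands 12.4 kcal/mol above the minimum at the product end of the path. The step carries a reaction energy of -22.4 kcal/mol between the minima at the two ends of the path, in electronic energy at B3LYP-D3(BJ)/def2-SVP in the gas phase.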